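Bonds to make and break in `N#CC[C:5]1=[CH:7][CH2:4][S:8](=O)(=O)[CH2:2]1>>N#CC[C:5]([CH:7]=[CH2:4])=[CH2:2].O=[S:8]=O`: C4-S8 and C2-S8 break, nothing forms between atoms that were apart, and C4-C7, C5-C2 and C7-C5 each change order. The step drawn here, read from left to right, is a cheletropic loss of sulfur dioxide from a 3-sulfolene to a diene.

Reading the reactant for my notes: it is one five-membered ring of four carbons and one sulfur, running C5, C7, C4, S8, C2 and back to C5. C7-C5 is the one carbon-carbon double bond in the ring as drawn. C5 carries the ring's single substituent, a cyanomethyl group, which is a methylene joined to a cyano group. C7 carries one hydrogen. C4 and C2 are ring methylenes with two hydrogens each, and each of them is bonded to S8. S8 is a sulfone sulfur: two oxo oxygens plus the two ring carbons. The two sides of the sulfur differ as drawn. C2 is bonded to C5, the carbon with the substituent, and C4 is bonded to C7, the carbon with the hydrogen, so C4-S8 and C2-S8 are two different bonds.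

With both bonds to S8 gone, the ring is open. C4-C7 rises to a double bond, C5-C2 rises to a double bond, and C7-C5 drops to a single bond, giving the open-chain diene `[CH2:4]=[CH:7][C:5](=[CH2:2])CC#N`. C4 and C2 are now terminal methylene ends, and C5 keeps the cyanomethyl group. S8 departs with its two oxygens and nothing else, as free sulfur dioxide, `O=S=O`. No hydrogen changes its atom.

Geometries from B3LYP-D3(BJ)/def2-SVP; on them electronic energies in the gas phase, barriers from the reactant at its lowest located minimum. Between M06-2X/def2-TZVP and ωB97M-V/def2-TZVP this step's barrier moves by +1.9 kcal/mol: from 32.6 kcal/mol to 34.5 kcal/mol. Its class, 477 steps computed alike, has a median of +2.1 kcal/mol for that change, with eight of ten from +1.7 kcal/mol to +2.7 kcal/mol: this step lies inside that span. In eight of ten or more of these steps the class's median, added to the barrier at M06-2X/def2-TZVP, gave the barrier at ωB97M-V/def2-TZVP to within 0.6 kcal/mol: on a next step of the class computed alike allow for that much. On this step itself 32.6 kcal/mol with the median added gives 34.7 kcal/mol, 0.2 kcal/mol from the 34.5 kcal/mol at ωB97M-V/def2-TZVP: within that allowance.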